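`COC(OC)[CH2:2][OH:5].COC[CH:4]=[O:9]`

What happens to this hydrogen transfer when the methoxymethyl group on C4 is replaced by a cyclopropyl group?

Let us begin with the structures. The reaction as drawn is `COC(OC)[CH2:2][OH:5].COC[CH:4]=[O:9]>>COC(OC)[CH:2]=[O:5].COC[CH2:4][OH:9]`. On the left, C2 carries H2, the oxygen O5 with its H5, and a dimethoxymethyl group. C4 is the aldehyde carbon, doubly bonded to O9, and in this member it bears the methoxymethyl group. The other member has `[O:9]=[CH:4]C1CC1` as its aldehyde, with a cyclopropyl group in that same position. Reading across the arrow, H2 moves from C2 to C4 and H5 moves from O5 to O9. The group that varies therefore sits directly on C4, an atom that gains a bond, and O9 is its neighbour.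

This leaves three open questions. How high is each barrier? How far has each bond come at the transition state? Where does each reaction end?

For the energies, here the level is ωB97M-V/def2-TZVP//B3LYP-D3(BJ)/def2-SVP in the gas phase, energies are told in electronic energy and a barrier is measured from the separated molecules, save where something else is named. Going from the methoxymethyl member to the cyclopropyl member raises the barrier in electronic energy above the separated molecules at ωB97M-V/def2-TZVP//B3LYP-D3(BJ)/def2-SVP in the gas phase by 2.9 kcal/mol, from 29.2 kcal/mol to 32.1 kcal/mol.

Now we can look inside each transition state. For bonds and charges, the bond orders are of Wiberg's kind, in the IAO basis and the charges are IAO charges, at B3LYP-D3(BJ)/def2-SVP. The varied group stands on C4, so begin with H2-C4, the bond forming there, and with H2-C2, the bond that H2 leaves. How far have these come, and what about the charges on the atoms around them? The two members are about the same in the share of its change in bond order that H2-C4 has made, the share of its change in bond order that H2-C2 has made, the charge on H2, the charge on C2, the charge on H5, the charge on C4 and the charge on O9, all at the transition state. H2-C2 and H2-C4 are about equally far along at the transition state of the cyclopropyl member.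

The other hydrogen, H5, is bound for O9, the neighbour of C4. How far has H5-O9 come? The share of its change in bond order that H5-O9 has made at the transition state of the methoxymethyl member, 51%, is smaller than that at the transition state of the cyclopropyl member, 59%. Then take the bond that H5 leaves. The share of its change in bond order that O5-H5 has made at the transition state of the cyclopropyl member, 59%, is larger than that at the transition state of the methoxymethyl member, 50%. H5-O9 and O5-H5 are about equally far along at the transition state of the cyclopropyl member. What charge sits on O5, the atom that H5 is leaving? The charge on O5 at the transition state of the cyclopropyl member, -0.50 e, is more negative than that at the transition state of the methoxymethyl member, -0.47 e.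

How evenly do the bonds change in the methoxymethyl member? At the transition state of the methoxymethyl member, H2-C4, H5-O9, H2-C2 and O5-H5 are about equally far along. And where does the saddle point lie along the path? The transition state is central in both members.

Now for the ends of the two reactions. Both give `COC([CH:2]=[O:5])OC`, with `COC[CH2:4][OH:9]` as the alcohol in one member and `[OH:9][CH2:4]C1CC1` in the other. C2-O5 rises to a double bond and C4-O9 drops to a single bond. The reaction energy in electronic energy between the separate, relaxed molecules of the two sides at ωB97M-V/def2-TZVP//B3LYP-D3(BJ)/def2-SVP in the gas phase for the methoxymethyl member, 1.2 kcal/mol, is lower than that for the cyclopropyl member, 7.6 kcal/mol.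

A second pair of barriers closes the account: the barrier in electronic energy above the separated molecules at B3LYP-D3(BJ)/def2-SVP in the gas phase for the methoxymethyl member, 20.2 kcal/mol, is lower than that for the cyclopropyl member, 23.7 kcal/mol.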